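`O=C1CC[N+:7](=[CH2:9])[N-:2]1.CN(C)C(=O)[CH:8]=[CH2:3]>>CN(C)C(=O)[C@@H:8]1[CH2:9][N:7]2CCC(=O)[N:2]2[CH2:3]1`

`O=C1CC[N+:7](=[CH2:9])[N-:2]1.COC(OC)[CH:8]=[CH2:3]>>COC(OC)[C@H:8]1[CH2:9][N:7]2CCC(=O)[N:2]2[CH2:3]1`

The two reactions shown share their class: either one, taken from left to right as drawn, is a 1,3-dipolar cycloaddition of an azomethine imine to an alkene.

The single change between the two reactions is the group on C8: in the dimethylcarbamoyl member it is a dimethylcarbamoyl group, whose carbonyl carbon is bonded to C8 and bears a dimethylamino group, and in the dimethoxymethyl member it is a dimethoxymethyl group, a carbon bonded to C8 that bears one hydrogen and two methoxy groups. The left-hand side of each reaction holds two molecules. One is the same azomethine imine in both members: a five-membered ring in which N7 is bonded to N2, with a ring carbonyl next to N2, a positive charge on N7, a negative charge on N2, and an exocyclic methylene C9 double-bonded to N7. The other is a terminal alkene, with C8 double-bonded to the methylene C3. The right-hand side holds one molecule, a bicycle of two five-membered rings that share N7 and N2. The new ring runs through C8, C9, N7, N2 and C3. Two bonds form: C9-C8 and N2-C3. C9-N7 drops to a single bond, C8-C3 drops to a single bond, and the charges on N7 and N2 are gone. On both sides the changed group is attached directly to C8, one of the atoms whose bonds change.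

Lower means further towards the negative; at 1.0 kcal/mol or less apart, two reaction energies are too close to call; for both members the reaction energy is taken between the separate, relaxed molecules of the two sides, right-hand side less left-hand side; the structures of reactants and products were optimised once, at B3LYP-D3(BJ)/def2-SVP, and their harmonic frequencies come from that level too; the four reaction energies are computed at B3LYP-D3(BJ)/def2-SVP for the gas phase; the conditions behind a free energy are an ideal gas at 1 atm for each molecule, and 298.15 K; a product that is one molecule has less free motion than the two reactants had, and only the free energy counts that loss of entropy. In electronic energy the reaction energy of the dimethylcarbamoyl member is -42.5 kcal/mol and that of the dimethoxymethyl member -43.7 kcal/mol; the difference comes to 1.2 kcal/mol, and the lower value belongs to the dimethoxymethyl member. The dimethylcarbamoyl member's reaction energy in free energy amounts to -23.6 kcal/mol, the dimethoxymethyl member's to -25.2 kcal/mol, so that the dimethoxymethyl member lies 1.6 kcal/mol lower. On paper, the dimethoxymethyl member's reaction forwards and the dimethylcarbamoyl member's backwards add up to an exchange, whose energy is the dimethoxymethyl member's reaction energy less the dimethylcarbamoyl member's. The shifts from electronic energy to free energy are +18.9 kcal/mol (the dimethylcarbamoyl member) and +18.5 kcal/mol (the dimethoxymethyl member); the difference reads -1.2 kcal/mol in electronic energy and -1.6 kcal/mol in free energy and so changes by 0.4 kcal/mol. The count for this class covers 288 pairs built from 303 reactions: one reaction energy shifts by 18.9 kcal/mol and a pair's difference by 0.5 kcal/mol (median sizes); in eight pairs out of ten the difference changes by 0.9 kcal/mol at most; of 200 pairs with a lower member in electronic energy, that member is still the lower in free energy in 175, the other one in none, and the call is too close in 25; this pair is one of the pairs counted for the class. For a pair of the class that was not counted, no correction is applied: the difference in electronic energy is taken over in free energy, and eight times out of ten that misses by 0.9 kcal/mol or less; of the 200 ranked pairs the ranking survives in 175; a difference changes by 0.5 kcal/mol in the median, a reaction energy on its own shifts by 18.9 kcal/mol: at least twice as much; the 0.9 kcal/mol reflects how the differences scatter, not how accurate the harmonic treatment is. The rule, applied to this pair, misses by 0.4 kcal/mol, within the 0.9 kcal/mol allowed; the dimethoxymethyl member stays the lower member, in electronic energy and in free energy.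

How often such an estimate holds was counted on some computed cases of the class; for further cases it may hold less often.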